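Student: Which bonds change in `FC(F)[CH2:6][OH:7].c1cc(C[CH:1]=[O:8])co1>>FC(F)[CH:6]=[O:7].c1cc(C[CH2:1][OH:8])co1`, and how high does the path climb?

Tutor: Start with what sits on the reacting atoms. In the alcohol, C6 carries a difluoromethyl group, H6 and the oxygen O7, and O7 carries H7. In the aldehyde, C1 is doubly bonded to O8, and next to C1 stands a methylene group that leads to a furan ring. Now read across the arrow. H6-C6 breaks and H6-C1 forms; O7-H7 breaks and H7-O8 forms. C6-O7 rises to a double bond, and C1-O8 drops to a single bond. The step drawn here, read from left to right, is an uncatalysed transfer of two hydrogens from an alcohol to a carbonyl group.

Before any calculation, take the reasoning from the structures alone. The forecaster reasoned that two strong bonds would have to loosen at once with no metal or acid to polarise them. It argued that this would cost energy. The forecaster thought that the difluoromethyl group would make the hydroxyl on O7 more acidic. It expected H7 to move toward O8 ahead of H6 for that reason. H7 should then reach O8 while H6 was still largely on C6, and H6 should complete its transfer behind it. The forecaster judged the step uphill, and it expected a late transition state from that. It concluded that the path would run in two stages through one transition state.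

Now take the path in order, with the conventions settled once. For all that comes next, energies are given in electronic energy at B3LYP-D3(BJ)/def2-SVP in the gas phase and a barrier is counted from the complex of the two partners, unless something else is named. For the bonds, bond orders are Wiberg bond orders in the IAO basis.

Watch H6 and H7 in the calculation: 2% into the stretch of the path in which the bonds change, the electronic energy at B3LYP-D3(BJ)/def2-SVP in the gas phase stands at 11.8 kcal/mol above the complex of the two partners; H6-C1 is 1.88 Å long (bond order 0.05), H7-O8 is 1.63 Å long (0.11), H6-C6 is 1.11 Å long (0.87), O7-H7 is 0.98 Å long (0.76).

Where does the transition state lie? 44% of the stretch of the path in which the bonds change lies before the transition state. On its character, the blind forecast that the transition state would be late does not hold: judged by how far the bond changes have come at the transition state, 52% on average (under 40% early, over 60% late), the transition state is central; the per cent of the stretch says where it lies on the way, which is another measure.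

How high is it? The calculation gives a barrier of 38.3 kcal/mol at ωB97M-V/def2-TZVP//B3LYP-D3(BJ)/def2-SVP in the gas phase, in electronic energy, above the complex of the two partners. Beside it stands a barrier of 33.3 kcal/mol at B3LYP-D3(BJ)/def2-SVP in the gas phase, in electronic energy, above the complex of the two partners. The blind forecast of 40.0 kcal/mol for the barrier in electronic energy above the complex of the two partners at B3LYP-D3(BJ)/def2-SVP in the gas phase proved 6.7 kcal/mol too high.

Do the bonds change together or one after the other? Along the path H7-O8 and H6-C1 change together. The blind forecast that the path would run in two stages does not hold: along the path the bonds change in one stage. As for the sequence, the forecast that H7-O8 would change before H6-C6 along the path stays open: the calculation does not settle it.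

Back to H6 and H7 once more: 77% into the stretch of the path in which the bonds change, the electronic energy at B3LYP-D3(BJ)/def2-SVP in the gas phase stands at 21.9 kcal/mol above the complex of the two partners; H6-C1 is 1.12 Å long (bond order 0.83), H7-O8 is 0.98 Å long (0.76), H6-C6 is 1.75 Å long (0.10), O7-H7 is 1.61 Å long (0.11).

The point at 77% of that stretch is not the path's end: its energy stands 9.2 kcal/mol above the minimum at the product end of the path. The step has a reaction energy of 12.7 kcal/mol at B3LYP-D3(BJ)/def2-SVP in the gas phase, in electronic energy, between the minima at the two ends of the path.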